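How do I read this step from its structures, and what margin do I keep on a further step of its class?

Let us begin with what sits at the reacting atoms in the drawing: `c1c[n:5]ccc1C1CCC1.[CH2:2]1[O:8][O:4]1>>c1c[n+:5]([O-:8])ccc1C1CCC1.[CH2:2]=[O:4]`. The step drawn here, read from left to right, is an oxidation of a pyridine at nitrogen to its N-oxide by a dioxirane.

On the left, N5 is the ring nitrogen of the pyridine. It carries no substituent, and each of its two neighbours in the ring is a carbon bearing one hydrogen. The ring carbon across from N5 carries a cyclobutyl group, a saturated ring of four carbons. The other molecule is the dioxirane, a ring of three atoms: the methylene carbon C2 with its two hydrogens, and the oxygens O8 and O4, which are bonded to each other and each to C2. Neither oxygen carries anything else.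

Now the changes. O8 is the oxygen that changes partners: N5-O8 forms, O8-O4 breaks and O8-C2 breaks. O4 keeps C2 as its one partner, and O4-C2 rises to a double bond. In the new ring product, N5 bears a formal positive charge and a bond to O8, which bears a formal negative charge. C2 and O4 make up formaldehyde.

In this class two molecules meet at the saddle point; its barriers here are measured from the separated molecules, at B3LYP-D3(BJ)/def2-SVP, on that level's own geometries and harmonic frequencies, each gas ideal at 1 atm, 298.15 K. Three terms lead from the electronic barrier to the free energy of activation: zero-point energy, thermal enthalpy, and minus the temperature times the entropy, each as a change. This step's barrier: 9.1 kcal/mol in electronic energy, 19.3 kcal/mol in free energy; the correction is +10.2 kcal/mol. At the saddle point the two partners travel and tumble as one body; the free motion that is lost shows in the entropy term, +10.2 kcal/mol by itself. +11.9 kcal/mol is the median correction over 33 of the class's steps, and +9.9 kcal/mol to +12.5 kcal/mol holds four in five of them; the step told here lies inside that range. The class's lesson for a further step: electronic barrier plus 11.9 kcal/mol for the barrier in free energy; a margin of 2.0 kcal/mol covered at least four in five counted steps. Here: 21.0 kcal/mol by the sum, 19.3 kcal/mol by the calculation: 1.7 kcal/mol apart, inside the margin.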